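Which bonds have to be made and broken in `C[C:5]#[N+:9][O-:1].C[C:3](C)=[N:6]CC#N>>C[C:5]1=[N:9][O:1][C:3](C)(C)[N:6]1CC#N`, and how high is the barrier?

As drawn, from left to right, this step is a 1,3-dipolar cycloaddition of a nitrile oxide to an imine.

Take the two bonds that form: C5-N6 joins the carbon end of the nitrile oxide `C[C:5]#[N+:9][O-:1]` to the nitrogen of the imine `C[C:3](C)=[N:6]CC#N`, and O1-C3 joins the oxygen end of the nitrile oxide to the carbon of the imine. In the nitrile oxide, C5 carries a methyl group and a triple bond to N9. N9 bears a positive formal charge and is joined to O1, which bears a negative one. In the imine, C3 carries two methyl groups and a double bond to N6, and N6 carries a methylene group that ends in a cyano group. What gives way is multiple-bond character, with no atom leaving its partner: N6-C3 drops to a single bond, and C5-N9, drawn triple in the nitrile oxide, is drawn double in the product `C[C:5]1=[N:9][O:1][C:3](C)(C)[N:6]1CC#N`. In that product, N9 and O1 bear no formal charge, and C5, N9, O1, C3 and N6 make up a five-membered ring.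

One level serves throughout, B3LYP-D3(BJ)/def2-SVP, and the energies are electronic; the zero of every barrier is the separated molecules; the geometries are those optimised in the gas phase, and a solvent model enters by single-point energies on them. The barrier of this step is 7.1 kcal/mol in the gas phase, 8.9 kcal/mol in a conductor-like polarizable continuum model of acetonitrile, and the shift is +1.8 kcal/mol. In the class as counted, 73 steps, a median shift of +2.2 kcal/mol is found, and a span of +0.6 kcal/mol to +3.2 kcal/mol for eight of ten; this step, itself counted, lies within that span. For a further step that belongs to this class, the class's rule gives that step's barrier in the conductor-like model of acetonitrile as the one in the gas phase plus 2.2 kcal/mol, in most cases within 1.6 kcal/mol, the farthest that the span runs from its median; the margin speaks of the shift alone and leaves open whether the continuum model is right; at 1.6 kcal/mol the margin is over half of the median's 2.2 kcal/mol: the rule says which way the barrier shifts rather than how far. Worked through for this step, 7.1 kcal/mol plus 2.2 kcal/mol equals 9.3 kcal/mol, while the conductor-like model of acetonitrile gives 8.9 kcal/mol, a distance of 0.4 kcal/mol, inside the margin; without the 2.2 kcal/mol of the rule the gap is 1.8 kcal/mol.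

How often such an estimate holds was counted on some computed cases of the class; for further cases it may hold less often.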